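`CC(C)(C)O[C:8]1=[CH:4][C@H:1](C)[N:5]=[N:3][CH2:6]1`

Start with the drawing. The ring holds six atoms, two of them nitrogen. A tert-butoxy group sits on C8, the alkene carbon double-bonded to C4. C1 is a stereocentre carrying a methyl group and one hydrogen, and it is bonded to N5. C6 is a methylene that joins N3 to C8, and N3 and N5 are joined by a double bond.

The change as drawn is `CC(C)(C)O[C:8]1=[CH:4][C@H:1](C)[N:5]=[N:3][CH2:6]1>>CC(C)(C)O[C:8](/[CH:4]=[CH:1]\C)=[CH2:6].[N:3]#[N:5]`.

The step drawn here, read from left to right, is a retro-Diels-Alder loss of dinitrogen from a 3,6-dihydropyridazine to a diene.

Reading across the arrow, C1-N5 and C6-N3 break, and the two nitrogens leave as one small molecule. C1-C4 and C8-C6 rise to double bonds, C4-C8 drops to a single bond, and N3-N5 ends as a triple bond.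

Anyone planning to use this ring needs some plain answers. How high is the barrier? Counted from where? How far does the number move with the method? What does a solvent do to it? And where does the step end up?

Take the calculation's convention to begin with: what follows is electronic energy at ωB97M-V/def2-TZVP on geometries from B3LYP-D3(BJ)/def2-SVP in the gas phase wherever nothing else is named, with each barrier counted from the reactant at its lowest located minimum. On that count the step has a 16.8 kcal/mol barrier in electronic energy above the reactant at its lowest located minimum at ωB97M-V/def2-TZVP//B3LYP-D3(BJ)/def2-SVP in the gas phase.

The path also has a starting point of its own, the minimum at its reactant end. From there the same saddle point carries a 16.0 kcal/mol barrier in electronic energy above the minimum at the reactant end of the path at ωB97M-V/def2-TZVP//B3LYP-D3(BJ)/def2-SVP in the gas phase.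

Now the method, with the structures left untouched. Keeping the structures of the saddle point and of the minima on both sides as B3LYP-D3(BJ)/def2-SVP gave them, the barrier in electronic energy above the reactant at its lowest located minimum in the gas phase is 13.6 kcal/mol at B3LYP-D3(BJ)/def2-SVP, 11.7 kcal/mol at B3LYP-D3(BJ)/def2-TZVP, 16.4 kcal/mol at PBE0-D3(BJ)/def2-TZVP and 16.8 kcal/mol at ωB97M-V/def2-TZVP.

Two of these can also be read as shifts against the level that produced the geometries. In electronic energy in the gas phase, the change from B3LYP-D3(BJ)/def2-SVP to B3LYP-D3(BJ)/def2-TZVP//B3LYP-D3(BJ)/def2-SVP lowers the barrier, counted from the reactant at its lowest located minimum, by 1.9 kcal/mol. Beside that, in electronic energy in the gas phase, the change from B3LYP-D3(BJ)/def2-SVP to PBE0-D3(BJ)/def2-TZVP//B3LYP-D3(BJ)/def2-SVP raises the barrier, counted from the reactant at its lowest located minimum, by 2.8 kcal/mol.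

The medium comes next, with two continuum models for each of two solvents. Going from the gas phase to a conductor-like polarizable continuum model of toluene at B3LYP-D3(BJ)/def2-SVP, in electronic energy, raises the barrier, counted from the reactant at its lowest located minimum, by 1.1 kcal/mol. With the second model of that solvent, going from the gas phase to the SMD (solvation model based on density) continuum model of toluene at B3LYP-D3(BJ)/def2-SVP, in electronic energy, raises the barrier, counted from the reactant at its lowest located minimum, by 1.4 kcal/mol. Turning to the other solvent, going from the gas phase to a conductor-like polarizable continuum model of acetonitrile at B3LYP-D3(BJ)/def2-SVP, in electronic energy, raises the barrier, counted from the reactant at its lowest located minimum, by 1.9 kcal/mol. Its second model completes the set: going from the gas phase to the SMD (solvation model based on density) continuum model of acetonitrile at B3LYP-D3(BJ)/def2-SVP, in electronic energy, raises the barrier, counted from the reactant at its lowest located minimum, by 2.6 kcal/mol.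

That leaves the far end of the step, the diene and dinitrogen.

The step has a reaction energy of -32.7 kcal/mol in electronic energy between the minima at the two ends of the path at B3LYP-D3(BJ)/def2-SVP in the gas phase.

It shows a reaction energy of -37.1 kcal/mol in electronic energy between the minima at the two ends of the path at ωB97M-V/def2-TZVP//B3LYP-D3(BJ)/def2-SVP in the gas phase.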